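I start from the drawing: `C[Si](C)(C)[N:4]=[N+:7]=[N-:8].C/[CH:9]=[CH:1]\C=O>>C[Si](C)(C)[N:4]1[N:7]=[N:8][C@@H:1](C=O)[C@H:9]1C`. N4 carries the trimethylsilyl group. N7 stands between N4 and N8, and N8 is the open end of the chain. C1 carries the aldehyde group. C9 carries a methyl group. C1 and C9 are joined by a double bond, drawn cis. Partner A is `C[Si](C)(C)[N:4]=[N+:7]=[N-:8]`, which bears N4, N7 and N8, and partner B is `C/[CH:9]=[CH:1]\C=O`, which bears C1 and C9. As drawn, from left to right, this step is a 1,3-dipolar cycloaddition of an azide to an alkene.

I read off what has to change. Two bonds must form: N4-C9 and N8-C1. C9-C1 drops to a single bond, and so does N4-N7. The product is a ring of five atoms, and N4 keeps its silyl group.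

Next I ask what the structures alone would lead one to expect. The forecaster reasoned that the aldehyde group would leave the double bond poor in electrons. It expected the filled orbital of partner A to meet the empty orbital of partner B. It thought the largest coefficients would sit on N4 and C9. The forecaster concluded that N4-C9 would be further along than N8-C1 at the transition state. It guessed a shorter length for N4-C9 than for N8-C1. The forecaster reasoned that the silyl group would raise the filled orbital of partner A. It expected the methyl group on C9 to raise the empty orbital of partner B and offset that. It guessed a barrier from the balance of the two.

Now the saddle point. How long are the two forming bonds there? The optimised structure has 1.98 Å for N4-C9 and 2.21 Å for N8-C1 at the transition state. For scale I set beside them N4-C9 measuring 1.48 Å at the product end of the path and N8-C1 measuring 1.49 Å. The blind forecast of 2.05 Å for N4-C9 at the transition state turned out 0.07 Å too long, which counts as a hit. The forecast of 2.35 Å for N8-C1 turned out 0.14 Å too long, which counts as a hit.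

How far has each new bond come? I need a definition for that. By bond order is meant the Wiberg bond order in the IAO basis, by charge the IAO charge, at B3LYP-D3(BJ)/def2-SVP. N4-C9 has made 47% of its change in bond order at the transition state, and N8-C1 has made 34% of its change in bond order. The blind forecast that N4-C9 would be further along than N8-C1 at the transition state has the numbers leaning in its favour: they put N4-C9 ahead, though not by enough on every measure for a firm call.

Then the bonds inside the two partners. At the saddle point I read N4-N7 with a bond order of 1.43 at the transition state, C9-C1 with a bond order of 1.39 and N7-N8 with a bond order of 2.09.

Does charge move between the partners? Partner A has given up 0.04 e of charge at the transition state, and partner B has taken up 0.04 e of charge at the transition state.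

Where does this point lie between the two ends? The transition state is central. And how many stages are there? The path runs in one stage.

How high is the climb? Here the level is ωB97M-V/def2-TZVP//B3LYP-D3(BJ)/def2-SVP in the gas phase, energies are told in electronic energy and a barrier is measured from the separated molecules, save where something else is named. The calculation arrives at a barrier that comes to 18.9 kcal/mol in electronic energy above the separated molecules at ωB97M-V/def2-TZVP//B3LYP-D3(BJ)/def2-SVP in the gas phase. The blind forecast of 19.5 kcal/mol for the barrier in electronic energy above the separated molecules at ωB97M-V/def2-TZVP//B3LYP-D3(BJ)/def2-SVP in the gas phase turned out 0.6 kcal/mol too high, which counts as a hit.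

What does it cost to bend each partner into shape, and what comes back? The 23.8 kcal/mol of electronic energy to distort partner A, the 9.8 kcal/mol of electronic energy to distort partner B and the electronic interaction energy of -19.8 kcal/mol between them add up to the barrier of 13.8 kcal/mol in electronic energy above the separated molecules at B3LYP-D3(BJ)/def2-SVP in the gas phase.

Where does the step end? For the product `C[C@@H]1[C@H](C=O)N=NN1[Si](C)(C)C` I take a reaction energy of -21.6 kcal/mol in electronic energy between the separate, relaxed molecules of the two sides at ωB97M-V/def2-TZVP//B3LYP-D3(BJ)/def2-SVP in the gas phase.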